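The reaction to follow is `CC(=O)/[CH:9]=[N+:5](/C)[O-:6].FC(F)(F)OC[C:1]#[CH:3]>>CC(=O)[C@H:9]1[N:5](C)[O:6][CH:3]=[C:1]1COC(F)(F)F`. In the left-hand molecule C9 carries an acetyl group and one hydrogen and is doubly bonded to N5, which bears a methyl group and O6; N5 has the positive formal charge and O6 the negative one. In the other molecule C3 is the terminal carbon of the triple bond, and C1 carries the methylene group with its trifluoromethoxy ether. The step drawn here, read from left to right, is a 1,3-dipolar cycloaddition of a nitrone to an alkyne. C9-C1 and O6-C3 are the new bonds, and C9-N5 drops to a single bond. The drawn product has a ring of five atoms.

How high should the barrier be? The forecaster reasoned that the acetyl group on C9 would withdraw electron density from the dipole and lower its empty orbital. It reasoned that the side chain on C1 would withdraw inductively, with no conjugation to the triple bond. The pairing should therefore be strongly matched in neither sense of demand, and the barrier should sit in the ordinary range for nitrone additions to alkynes. It expected the adjacent acetyl group and ether side chain to push the barrier upward.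

And how far down should the step lead? The forecaster reasoned that two new sigma bonds and a ring double bond would replace a triple bond and a carbon-nitrogen double bond. It expected a strongly exothermic step in spite of the lost dipolar stabilization and acetyl conjugation.

So what does the saddle point come to? For what follows, the level is ωB97M-V/def2-TZVP//B3LYP-D3(BJ)/def2-SVP in the gas phase, the energies are given in electronic energy and a barrier is counted from the separated molecules, unless something else is named. The calculation arrives at an 8.7 kcal/mol barrier at ωB97M-V/def2-TZVP//B3LYP-D3(BJ)/def2-SVP in the gas phase, in electronic energy, above the separated molecules. The blind forecast of 17.0 kcal/mol for the barrier in electronic energy above the separated molecules at ωB97M-V/def2-TZVP//B3LYP-D3(BJ)/def2-SVP in the gas phase turned out 8.3 kcal/mol too high.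

From where else can the count start? The two partners also form a complex at the reactant end of the path. Here the calculation shows a 17.1 kcal/mol barrier at ωB97M-V/def2-TZVP//B3LYP-D3(BJ)/def2-SVP in the gas phase, in electronic energy, above the complex of the two partners. The distance between the two zeros is a question of its own. Counted from the complex of the two partners the barrier in electronic energy at B3LYP-D3(BJ)/def2-SVP in the gas phase is 11.5 kcal/mol higher than counted from the separated molecules. The depth of the complex is no sharp number here: in a double-zeta basis close partners borrow each other's basis functions, and that lowers both the complex and the transition state by a few kcal/mol against the separated molecules.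

What do other levels make of the same saddle point? On the geometries optimised at B3LYP-D3(BJ)/def2-SVP, the saddle point's and those of the minima on both sides, the barrier in electronic energy above the separated molecules in the gas phase comes to 3.9 kcal/mol at B3LYP-D3(BJ)/def2-SVP, 9.8 kcal/mol at B3LYP-D3(BJ)/def2-TZVP, 5.2 kcal/mol at M06-2X/6-31G(d), 9.8 kcal/mol at ωB97X-D/6-311+G(d,p) and 8.7 kcal/mol at ωB97M-V/def2-TZVP. Taking the shifts one at a time, from B3LYP-D3(BJ)/def2-SVP to B3LYP-D3(BJ)/def2-TZVP//B3LYP-D3(BJ)/def2-SVP the barrier, counted from the separated molecules, rises by 5.9 kcal/mol; both barriers are in electronic energy in the gas phase. Then from B3LYP-D3(BJ)/def2-SVP to M06-2X/6-31G(d)//B3LYP-D3(BJ)/def2-SVP the barrier, counted from the separated molecules, rises by 1.3 kcal/mol; both barriers are in electronic energy in the gas phase. And from B3LYP-D3(BJ)/def2-SVP to ωB97X-D/6-311+G(d,p)//B3LYP-D3(BJ)/def2-SVP the barrier, counted from the separated molecules, rises by 5.9 kcal/mol; both barriers are in electronic energy in the gas phase.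

What does a surrounding medium do? With one solvent, the barrier, counted from the separated molecules, rises by 2.9 kcal/mol on the way from the gas phase into a conductor-like polarizable continuum model of toluene, at B3LYP-D3(BJ)/def2-SVP, in electronic energy, and the barrier, counted from the separated molecules, rises by 3.2 kcal/mol on the way from the gas phase into the SMD (solvation model based on density) continuum model of toluene, at B3LYP-D3(BJ)/def2-SVP, in electronic energy. With the other solvent, the barrier, counted from the separated molecules, rises by 5.2 kcal/mol on the way from the gas phase into a conductor-like polarizable continuum model of acetonitrile, at B3LYP-D3(BJ)/def2-SVP, in electronic energy, and the barrier, counted from the separated molecules, rises by 5.2 kcal/mol on the way from the gas phase into the SMD (solvation model based on density) continuum model of acetonitrile, at B3LYP-D3(BJ)/def2-SVP, in electronic energy.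

Where does the step lead? The whole step has a reaction energy of -53.9 kcal/mol at ωB97M-V/def2-TZVP//B3LYP-D3(BJ)/def2-SVP in the gas phase, in electronic energy, between the separate, relaxed molecules of the two sides. The blind forecast of -36.0 kcal/mol for the reaction energy in electronic energy between the separate, relaxed molecules of the two sides at ωB97M-V/def2-TZVP//B3LYP-D3(BJ)/def2-SVP in the gas phase turned out 17.9 kcal/mol too high. The path itself has a reaction energy of -45.5 kcal/mol at ωB97M-V/def2-TZVP//B3LYP-D3(BJ)/def2-SVP in the gas phase, in electronic energy, between the minima at the two ends of the path. Its minima also show a reaction energy of -41.1 kcal/mol at B3LYP-D3(BJ)/def2-SVP in the gas phase, in electronic energy, between the minima at the two ends of the path.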